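The same dipole, `CC/[CH:5]=[N+:2](/C)[O-:8]`, meets two alkenes, `COC(=O)[CH:6]=[CH2:7]` and `CNC(=O)[CH:6]=[CH2:7]`. C5 of the dipole carries an ethyl group, N2 a methyl group and the formal positive charge, O8 the formal negative charge. In each alkene C7 is a methylene end and C6 bears the group that varies. The reaction of the methoxycarbonyl member as drawn is `CC/[CH:5]=[N+:2](/C)[O-:8].COC(=O)[CH:6]=[CH2:7]>>CC[C@H:5]1[N:2](C)[O:8][CH2:7][C@H:6]1C(=O)OC`.

C5-C6 forms and O8-C7 forms, and the ring that closes holds five atoms: C5, N2, O8, C7 and C6. C5-N2 drops to a single bond, and so does C6-C7. The change sits on C6, an atom that gains a bond, and next to C7, which gains the other new bond. In both groups a carbonyl carbon is joined to C6. The difference lies one atom beyond that carbon, where the methoxycarbonyl group has an oxygen bearing a methyl group and the methylcarbamoyl group a nitrogen bearing a methyl group and a hydrogen. What does this exchange do to the barrier? What happens to each new bond, and where does each step end?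

The setting, unless another is named: electronic energy, ωB97M-V/def2-TZVP//B3LYP-D3(BJ)/def2-SVP, the gas phase, with a barrier measured from the separated molecules. Each member's transition state is the exo one; the endo paths are not compared here. The calculation finds that from the methoxycarbonyl member to the methylcarbamoyl member the barrier in electronic energy above the separated molecules at ωB97M-V/def2-TZVP//B3LYP-D3(BJ)/def2-SVP in the gas phase goes up by 2.0 kcal/mol, from 10.1 kcal/mol to 12.1 kcal/mol.

The transition states come next. The group stands on C6, and the bond to ask about at the outset is C5-C6. How long is it in each member? C5-C6 at the transition state of the methylcarbamoyl member, 2.21 Å, is shorter than that bond at the transition state of the methoxycarbonyl member, 2.28 Å.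

The other new bond reaches C7, one atom away from the point where the group is attached. How long is O8-C7? O8-C7 at the transition state of the methoxycarbonyl member, 1.96 Å, is shorter than that bond at the transition state of the methylcarbamoyl member, 2.01 Å.

Bond orders are Wiberg bond orders in the IAO basis, at B3LYP-D3(BJ)/def2-SVP. How far have the two forming bonds come in each member? The mean share of their change in bond order that the two forming bonds have made at the transition state of the methoxycarbonyl member, 40%, and that at the transition state of the methylcarbamoyl member, 41%, are about the same. How evenly do they change? The synchronicity at the transition state of the methoxycarbonyl member, 0.87, is smaller than that at the transition state of the methylcarbamoyl member, 0.93. And where on the path does each saddle point stand? The transition state is central in both members.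

Where does each step end, once the ring is closed? The reaction energy in electronic energy between the separate, relaxed molecules of the two sides at ωB97M-V/def2-TZVP//B3LYP-D3(BJ)/def2-SVP in the gas phase for the methoxycarbonyl member, -30.9 kcal/mol, is higher than that for the methylcarbamoyl member, -33.1 kcal/mol.

What do the barriers look like with the method that supplied the geometries? The barrier in electronic energy above the separated molecules at B3LYP-D3(BJ)/def2-SVP in the gas phase for the methylcarbamoyl member, 7.3 kcal/mol, is higher than that for the methoxycarbonyl member, 5.1 kcal/mol.

Does the C5-C6 distance at the transition state go along with the barrier in this pair?

In this pair the lower barrier in electronic energy above the separated molecules at ωB97M-V/def2-TZVP//B3LYP-D3(BJ)/def2-SVP in the gas phase goes with the longer C5-C6 distance at the transition state.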